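Four bonds to keep track of in `Clc1cc[nH:1][c:8](=[O:9])c1.[OH2:7]>>Clc1cc[n:1][c:8]([OH:9])c1.[OH2:7]`: H1-O7 and O9-H7 form, H1-N1 and O7-H7 break. As drawn, from left to right, this step is a tautomerisation by a 1,3-proton shift over one relay molecule.

Left side first. The ring has six atoms, one of them a nitrogen, and a chlorine sits on one of its carbons. N1 carries H1, and its ring neighbour C8 carries O9 as a carbonyl oxygen, drawn double to C8. The other molecule is water, with O7 holding H7. Right side now: N1 has only its two ring neighbours, O9 carries the former H7, and C8-O9 drops to a single bond as drawn. The water on the right holds the former H1 on O7 in place of H7. The chlorine stays on its carbon.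

Note to self: keep H1 and H7 apart. H7 starts on the water and ends on the oxygen O9; H1 starts on the nitrogen N1 and ends on the water. N1 and O9 both sit on C8. O7 is the one atom bonded to both moving hydrogens, H7 on the left and the former H1 on the right. The atoms to watch are N1, O7 and O9, with H1 and H7 moving among them.

Conventions for these notes: the level is B3LYP-D3(BJ)/ma-def2-SVP (with p functions on hydrogen) in a conductor-like polarizable continuum model of water, the energies are given in electronic energy and a barrier is counted from the complex of the two partners, unless something else is named; the geometries were optimised in that medium too. By bond order is meant the Wiberg bond order in the IAO basis.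

Read H1-O7, O9-H7, H1-N1 and O7-H7 at a point on the climb: 26% of the way along the stretch of the path in which the bonds change, the electronic energy at B3LYP-D3(BJ)/ma-def2-SVP (with p functions on hydrogen) in a conductor-like polarizable continuum model of water lies 4.5 kcal/mol above the complex of the two partners; H1-O7 measures 1.62 Å (bond order 0.14), O9-H7 measures 1.54 Å (0.18), H1-N1 measures 1.04 Å (0.74), O7-H7 measures 1.00 Å (0.70).

Where does the transition state lie? The transition state lies at 53% of the stretch of the path in which the bonds change. And how far along are the bond changes there? Judged by how far the bond changes have come at the transition state, 53% on average (under 40% early, over 60% late), the transition state is central; the per cent of the stretch says where it lies on the way, which is another measure.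

For the height of this saddle point, the calculation has a barrier that comes to 16.0 kcal/mol in electronic energy above the complex of the two partners at B3LYP-D3(BJ)/ma-def2-SVP (with p functions on hydrogen) in a conductor-like polarizable continuum model of water. Beside it stands a barrier that comes to 17.0 kcal/mol in electronic energy above the complex of the two partners at ωB97M-V/def2-TZVP//B3LYP-D3(BJ)/ma-def2-SVP (with p functions on hydrogen) in a conductor-like polarizable continuum model of water.

Does O9-H7 change together with the bonds at O7, or one after the other? Along the path O9-H7 and H1-O7 change together, and along the path O9-H7 and O7-H7 change together.

Now H1 and H7 at the saddle point, with all four bonds in view: 53% of the way along the stretch of the path in which the bonds change, the electronic energy at B3LYP-D3(BJ)/ma-def2-SVP (with p functions on hydrogen) in a conductor-like polarizable continuum model of water lies 16.0 kcal/mol above the complex of the two partners; H1-O7 measures 1.26 Å (bond order 0.39), O9-H7 measures 1.16 Å (0.48), H1-N1 measures 1.25 Å (0.49), O7-H7 measures 1.28 Å (0.39).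

At 53% of that stretch the path is not yet at its end: the energy there lies 10.5 kcal/mol above the minimum at the product end of the path. The whole step carries a 5.5 kcal/mol reaction energy in electronic energy between the minima at the two ends of the path at B3LYP-D3(BJ)/ma-def2-SVP (with p functions on hydrogen) in a conductor-like polarizable continuum model of water.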